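Which bonds have to be made and which broken in `CC(=O)/[CH:7]=[N+:8](\C)[CH2-:2].C[Se][CH:1]=[CH2:5]>>C[Se][C@H:1]1[C@@H:7](C(C)=O)[N:8](C)[CH2:2][CH2:5]1`, and what stands at the reacting atoms? The bonds to be made are C7-C1 and C2-C5. As drawn, from left to right, this step is a 1,3-dipolar cycloaddition of an azomethine ylide to an alkene. On the left stands the ylide `[CH2-:2]/[N+:8](C)=[CH:7]/C(C)=O`, an open chain of the three atoms C7, N8 and C2. C7 carries one hydrogen and an acetyl group and is double-bonded to the central nitrogen N8. N8 carries a methyl group and a formal positive charge. C2 is a methylene end with a formal negative charge. The alkene `[CH2:5]=[CH:1][Se]C` consists of C1, which carries one hydrogen and the methylseleno group, and C5, a methylene end. C1-C5 drops to a single bond, and the double bond at N8 is drawn single in the product. The new bond C7-C1 joins the carbons that bear the acetyl and methylseleno groups, and the new bond C2-C5 joins the two methylene ends. No atom leaves either partner. On the right stands `C[Se][C@@H]1CCN(C)[C@@H]1C(C)=O`, a saturated five-membered ring of four carbons and one nitrogen, with all its atoms drawn uncharged. Its nitrogen carries the methyl group. The ring carbons bearing the acetyl and methylseleno groups are neighbours, each with one hydrogen, and each is drawn as a stereocentre. Each reaction energy is taken between the separate, relaxed molecules of the two sides; both levels are run on one set of geometries, from B3LYP-D3(BJ)/def2-SVP; all energies are electronic energies in the gas phase. At B3LYP-D3(BJ)/def2-SVP this step's reaction energy is -53.9 kcal/mol; at ωB97M-V/def2-TZVP it is -60.3 kcal/mol; that is a shift of -6.4 kcal/mol. In this class, with 449 steps counted, the shift has a median of -6.9 kcal/mol, eight of ten from -8.5 kcal/mol to -5.0 kcal/mol; this step is among those counted and lies inside that span. For a further step in this class, the reaction energy at ωB97M-V/def2-TZVP is estimated as the one at B3LYP-D3(BJ)/def2-SVP less 6.9 kcal/mol; the margin is 1.9 kcal/mol, as far as that span reaches from the median; the margin tells how well the one level can stand in for the other in this class, not how accurate either is. For this step the rule yields -53.9 kcal/mol less 6.9 kcal/mol, that is -60.8 kcal/mol; the calculation at ωB97M-V/def2-TZVP has -60.3 kcal/mol, a gap of 0.5 kcal/mol, inside the margin.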